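`C/[CH:3]=[CH:7]/N.[H]/N=[C:4](/C)[NH2:2]`

Which of C4-C3, N2-C7 and C4-N2 have to be made and which broken in `C/[CH:3]=[CH:7]/N.[H]/N=[C:4](/C)[NH2:2]>>[H]/N=[C:4](/C)[C@H:3](C)[CH:7](N)[NH2:2]`? The bonds that change in this step: a carbon-carbon bond forms, a carbon-nitrogen bond forms, a carbon-nitrogen bond breaks and a carbon-carbon double bond becomes a single bond; the members of its class, steps that start from two molecules, drawn from a public data set and recomputed here, share this pattern. In the steps of one class the same bonds change and the same ones share an atom; the members have at most 10 non-hydrogen atoms.

What are the two molecules? One is a chain of three carbons with the double bond C7-C3: C3 bears a methyl group and a hydrogen, and C7 bears an amino group and a hydrogen. The other has C4 at its centre, and C4 bears a methyl group, an imino group joined by a double bond, and the amino nitrogen N2 with its two hydrogens, joined by a single bond.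

What happens between them? C4 parts from N2 and bonds to C3: C4-N2 breaks and C4-C3 forms. N2 bonds to C7: N2-C7 forms, and C7-C3 drops to a single bond. At the saddle point the reacting atoms C3, C7, N2 and C4 form a ring of four atoms.

What is new in the product? The two molecules are now one open chain running through C4, C3 and C7. C3 bears C4, C7, a methyl group and a hydrogen, and it is drawn as a stereocentre. C7 bears two amino groups, one of them built on N2, beside its hydrogen. C4 now has carbon C3 where N2 stood.

Both barriers are electronic energies in the gas phase, counted from the separated molecules, on geometries from B3LYP-D3(BJ)/def2-SVP.

This step's barrier is 60.9 kcal/mol at B3LYP/def2-SVP and 53.3 kcal/mol at B3LYP-D3(BJ)/def2-SVP: it moves by -7.6 kcal/mol. The class's own record, 217 steps computed alike: a median move of -7.1 kcal/mol, eight of ten from -9.3 kcal/mol to -5.9 kcal/mol: this step lies inside that span. Take the barrier at B3LYP/def2-SVP of a next step computed alike and add the median of its class; the barrier at B3LYP-D3(BJ)/def2-SVP should lie within 2.2 kcal/mol of that: eight of ten or more of the counted steps lay inside. With nothing added this step's barriers at B3LYP/def2-SVP and at B3LYP-D3(BJ)/def2-SVP lie 7.6 kcal/mol apart; with the median added the sum reads 53.8 kcal/mol and misses by 0.5 kcal/mol: within the allowance. The 217 steps counted include this step.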